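`[CH:1]#[N+:4][S-:3].CC[C:7](C1CC1)=[O:9]`

One group separates the two reactions. C1 bears a hydrogen in `C#[N+][S-]` and a trifluoromethyl group in `FC(F)(F)C#[N+][S-]`; the partner `CCC(=O)C1CC1` stays the same in both. The hydrogen member is drawn as `[CH:1]#[N+:4][S-:3].CC[C:7](C1CC1)=[O:9]>>CC[C@:7]1(C2CC2)[S:3][N:4]=[CH:1][O:9]1`, the trifluoromethyl member as `FC(F)(F)[C:1]#[N+:4][S-:3].CC[C:7](C1CC1)=[O:9]>>CC[C@:7]1(C2CC2)[S:3][N:4]=[C:1](C(F)(F)F)[O:9]1`.

Two bonds form, C1-O9 and S3-C7. As drawn, O9-C7 drops to a single bond and C1-N4 goes from a triple to a double bond. The product holds a five-membered ring. C1 gains a bond, and the varied group stands directly on it. S3-C7 is the new bond on the other side of the ring, away from the group.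

Three things are open. What does this one group do to the barrier? Where does the step end in each member? And what differs at the transition state, at C1-O9 on the carbon that bears the group, and at S3-C7 across the ring?

Start with the barrier. What follows is electronic energy at ωB97M-V/def2-TZVP on geometries from B3LYP-D3(BJ)/def2-SVP in the gas phase wherever nothing else is named, with each barrier counted from the separated molecules. In the calculation, from the hydrogen member to the trifluoromethyl member the barrier in electronic energy above the separated molecules at ωB97M-V/def2-TZVP//B3LYP-D3(BJ)/def2-SVP in the gas phase goes down by 3.3 kcal/mol, from 9.9 kcal/mol to 6.6 kcal/mol.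

What do the barriers look like at the level used for the geometries? The barrier in electronic energy above the separated molecules at B3LYP-D3(BJ)/def2-SVP in the gas phase for the hydrogen member, 6.9 kcal/mol, is higher than that for the trifluoromethyl member, 3.7 kcal/mol.

Where does each member end up? The reaction energy in electronic energy between the separate, relaxed molecules of the two sides at ωB97M-V/def2-TZVP//B3LYP-D3(BJ)/def2-SVP in the gas phase for the trifluoromethyl member, -43.8 kcal/mol, is lower than that for the hydrogen member, -37.3 kcal/mol.

Now the transition state itself. By bond order is meant the Wiberg bond order in the IAO basis, at B3LYP-D3(BJ)/def2-SVP. The transition state is early in both members. The optimised structures have C1-O9 at 1.89 Å and S3-C7 at 2.73 Å at the transition state of the hydrogen member, and C1-O9 at 1.88 Å and S3-C7 at 2.82 Å at the transition state of the trifluoromethyl member.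

How does C1-O9, the bond on the carbon bearing the group, stand in the two members, and how do the shares of bond order compare? The two members are about the same in the C1-O9 distance, the share of its change in bond order that C1-O9 has made and the share of its change in bond order that S3-C7 has made, all at the transition state.

Within the hydrogen member, how do the two new bonds stand against each other? C1-O9 and S3-C7 are about equally far along at the transition state of the hydrogen member.

That leaves the new bond across the ring. What is the length of S3-C7 in each member? S3-C7 at the transition state of the trifluoromethyl member, 2.82 Å, is longer than that bond at the transition state of the hydrogen member, 2.73 Å.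

Does the barrier go with the S3-C7 distance at the transition state in this pair?

In this pair the lower barrier in electronic energy above the separated molecules at ωB97M-V/def2-TZVP//B3LYP-D3(BJ)/def2-SVP in the gas phase goes with the longer S3-C7 distance at the transition state.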